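How high is the barrier on each of the eight routes by which `C=C/C=C/C` can add across a ring double bond of `O=C1C=CC(=O)C(Cl)=C1`, and does the lowest barrier belong to one route alone?

The diene carries the labels `C/[CH:9]=[CH:7]/[CH:2]=[CH2:6]`: C6 is the methylene end, and C9 bears the methyl group. The six-membered ring has two carbonyl groups and two double bonds, labelled `O=C1C=C(Cl)C(=O)[CH:3]=[CH:1]1` for the bond between C3 and C1 and `O=C1C=CC(=O)[CH:4]=[C:5]1Cl` for the bond between C4 and C5. C3 and C1 each carry a hydrogen, while C5 carries the chlorine. Every route forms two new bonds, one from C6 and one from C9. In the diene, C2-C7 rises to a double bond, while C6-C2 and C7-C9 drop to a single bond; the reacting ring double bond, C3-C1 or C4-C5, also drops to a single bond. The reacting atoms form a ring of six atoms at each transition state.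

Two choices make up the fork. One is the pair of new bonds: C6-C1 with C9-C3 on path 1 and path 2, C6-C3 with C9-C1 on path 3 and path 4, C6-C5 with C9-C4 on path 5 and path 6, and C6-C4 with C9-C5 on path 7 and path 8. The other is the shape of the transition state: path 1, path 3, path 5 and path 7 are endo, and the remaining four are exo. Path 3, for instance, runs `C/[CH:9]=[CH:7]/[CH:2]=[CH2:6].O=C1C=C(Cl)C(=O)[CH:3]=[CH:1]1>>C[C@@H:9]1[CH:7]=[CH:2][CH2:6][C@@H:3]2C(=O)C(Cl)=CC(=O)[C@H:1]12`.

What lengths do the new bonds have at each saddle point? For C6-C1 with C9-C3, the endo structure shows 2.00 Å for C6-C1 and 2.51 Å for C9-C3 at the transition state of path 1, and the exo structure shows 2.09 Å for C6-C1 and 2.43 Å for C9-C3 at the transition state of path 2. For C6-C3 with C9-C1, the endo structure shows 2.09 Å for C6-C3 and 2.34 Å for C9-C1 at the transition state of path 3, and the exo structure shows 2.12 Å for C6-C3 and 2.38 Å for C9-C1 at the transition state of path 4. For C6-C5 with C9-C4, the endo structure shows 2.24 Å for C6-C5 and 2.19 Å for C9-C4 at the transition state of path 5, and the exo structure shows 2.17 Å for C6-C5 and 2.29 Å for C9-C4 at the transition state of path 6. For C6-C4 with C9-C5, the endo structure shows 1.96 Å for C6-C4 and 2.73 Å for C9-C5 at the transition state of path 7, and the exo structure shows 1.98 Å for C6-C4 and 2.68 Å for C9-C5 at the transition state of path 8.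

Next come the energies: the level is ωB97M-V/def2-TZVP//B3LYP-D3(BJ)/def2-SVP in the gas phase and the energies are given in electronic energy, unless something else is named; a barrier is counted from the separated molecules. The endo route through C6-C1 has a 10.7 kcal/mol barrier in electronic energy above the separated molecules at ωB97M-V/def2-TZVP//B3LYP-D3(BJ)/def2-SVP in the gas phase on path 1. Its exo counterpart has a 13.9 kcal/mol barrier in electronic energy above the separated molecules at ωB97M-V/def2-TZVP//B3LYP-D3(BJ)/def2-SVP in the gas phase on path 2. The endo route through C6-C3 has a 10.8 kcal/mol barrier in electronic energy above the separated molecules at ωB97M-V/def2-TZVP//B3LYP-D3(BJ)/def2-SVP in the gas phase on path 3. Its exo counterpart has a 14.2 kcal/mol barrier in electronic energy above the separated molecules at ωB97M-V/def2-TZVP//B3LYP-D3(BJ)/def2-SVP in the gas phase on path 4. On the chlorine-bearing ring bond, the endo route through C6-C5 has a 13.2 kcal/mol barrier in electronic energy above the separated molecules at ωB97M-V/def2-TZVP//B3LYP-D3(BJ)/def2-SVP in the gas phase on path 5. Its exo counterpart has a 15.9 kcal/mol barrier in electronic energy above the separated molecules at ωB97M-V/def2-TZVP//B3LYP-D3(BJ)/def2-SVP in the gas phase on path 6. The endo route through C6-C4 has an 11.3 kcal/mol barrier in electronic energy above the separated molecules at ωB97M-V/def2-TZVP//B3LYP-D3(BJ)/def2-SVP in the gas phase on path 7. Its exo counterpart has a 15.1 kcal/mol barrier in electronic energy above the separated molecules at ωB97M-V/def2-TZVP//B3LYP-D3(BJ)/def2-SVP in the gas phase on path 8.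

Does one barrier stand alone? The lowest barriers in electronic energy above the separated molecules at ωB97M-V/def2-TZVP//B3LYP-D3(BJ)/def2-SVP in the gas phase in the series are about the same: 10.7 kcal/mol on path 1, 10.8 kcal/mol on path 3 and 11.3 kcal/mol on path 7. The barrier in electronic energy above the separated molecules at ωB97M-V/def2-TZVP//B3LYP-D3(BJ)/def2-SVP in the gas phase of path 1 and that of path 3 lie 0.1 kcal/mol apart, which counts as about the same. Path 1 and path 3 lie too close to name a winner. The calculation gives a range of 5.2 kcal/mol between the lowest and the highest value of the barrier in electronic energy above the separated molecules at ωB97M-V/def2-TZVP//B3LYP-D3(BJ)/def2-SVP in the gas phase in the series.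

Charges are IAO charges and bond orders are Wiberg bond orders in the IAO basis, at B3LYP-D3(BJ)/def2-SVP. Where do these saddle points lie along the reaction? The transition state is early in all eight paths. Which of the two new bonds has come further? At the transition state of path 1, C9-C3 is less advanced than C6-C1, and at the transition state of path 7, C6-C4 is further along than C9-C5. At the transition state of path 8, C9-C5 is less advanced than C6-C4. C9-C4 and C6-C5 are about equally far along at the transition state of path 5, and C6-C5 and C9-C4 are about equally far along at the transition state of path 6.

Now the products. The endo product with C6-C1 has a reaction energy on path 1 of -42.3 kcal/mol in electronic energy between the separate, relaxed molecules of the two sides at ωB97M-V/def2-TZVP//B3LYP-D3(BJ)/def2-SVP in the gas phase. The exo product with C6-C5 has a reaction energy on path 6 of -44.7 kcal/mol in electronic energy between the separate, relaxed molecules of the two sides at ωB97M-V/def2-TZVP//B3LYP-D3(BJ)/def2-SVP in the gas phase. Does the reaction energy go along with the barrier here?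

Among the eight paths, in every pair that differs in both, the lower barrier in electronic energy above the separated molecules at ωB97M-V/def2-TZVP//B3LYP-D3(BJ)/def2-SVP in the gas phase goes with the higher reaction energy between the separate, relaxed molecules of the two sides; in nine further pairs the barrier differs though the reaction energy does not.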